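`COC(=O)[C:1]1=[C:6](c2ccccc2F)[N:4](C)[C:8](=[O:9])[C:10]1=[O:7]`

What does exchanging one group on C6 do to the barrier and to the transition state of this pair of reactions?

Both reactions start from the same five-membered ring, with an ester group on one ring carbon, a methyl group on the ring nitrogen and two neighbouring ring carbonyl groups. Drawn with labels, the 2-fluorophenyl member is `COC(=O)[C:1]1=[C:6](c2ccccc2F)[N:4](C)[C:8](=[O:9])[C:10]1=[O:7]>>COC(=O)[C:1](/[C:6](c1ccccc1F)=[N:4]/C)=[C:10]=[O:7].[C-:8]#[O+:9]` and the trifluoromethyl member is `COC(=O)[C:1]1=[C:6](C(F)(F)F)[N:4](C)[C:8](=[O:9])[C:10]1=O>>COC(=O)[C:1](/[C:6](C(F)(F)F)=[N:4]/C)=[C:10]=O.[C-:8]#[O+:9]`. The bond changes as drawn are the same in both. N4-C8 breaks and C8-C10 breaks, and C8 departs with O9 as carbon monoxide, in which C8-O9 rises to a triple bond. What remains is an open chain in which N4-C6 rises to a double bond, C1-C6 drops to a single bond and C10-C1 rises to a double bond, with C10 as the central carbon of a ketene.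

The one change is the group on C6: a 2-fluorophenyl group in one reactant, a trifluoromethyl group in the other. C6 neither gains nor loses a neighbouring atom, and it is bonded to N4, the atom that gives up C8. The varied group therefore sits next to an atom that loses a bond. Two questions are open. How high is each barrier? And does the change show at N4-C8, the breaking bond on the neighbour of C6, or at C8-C10, on the other side of C8?

For the energies, the level here is ωB97M-V/def2-TZVP//B3LYP-D3(BJ)/def2-SVP in the gas phase and the kind of energy electronic energy, save where another is named; a barrier is measured from the reactant at its lowest located minimum. Now the barrier itself. From the trifluoromethyl member to the 2-fluorophenyl member the barrier in electronic energy above the reactant at its lowest located minimum at ωB97M-V/def2-TZVP//B3LYP-D3(BJ)/def2-SVP in the gas phase goes up by 1.6 kcal/mol, from 41.1 kcal/mol to 42.7 kcal/mol.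

Turning to the transition states, the bond orders are of Wiberg's kind, in the IAO basis, at B3LYP-D3(BJ)/def2-SVP. Start with N4-C8, the breaking bond attached to the neighbour of C6. For this bond, the two members are about the same in the N4-C8 distance and the share of its change in bond order that N4-C8 has made, all at the transition state. Then comes C8-C10, where C8-C10 at the transition state of the 2-fluorophenyl member, 2.27 Å, is longer than that bond at the transition state of the trifluoromethyl member, 2.16 Å. In bond order, the share of its change in bond order that C8-C10 has made at the transition state of the 2-fluorophenyl member, 73%, is larger than that at the transition state of the trifluoromethyl member, 65%. Where on the path do the two saddle points stand? The transition state is late in both members.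

Where does each step end, with the ketene and carbon monoxide on the product side? The reaction energy in electronic energy between the separate, relaxed molecules of the two sides at ωB97M-V/def2-TZVP//B3LYP-D3(BJ)/def2-SVP in the gas phase for the trifluoromethyl member, 24.4 kcal/mol, is lower than that for the 2-fluorophenyl member, 28.4 kcal/mol. The geometry's own level has its barriers too: the barrier in electronic energy above the reactant at its lowest located minimum at B3LYP-D3(BJ)/def2-SVP in the gas phase for the trifluoromethyl member, 43.3 kcal/mol, is lower than that for the 2-fluorophenyl member, 45.4 kcal/mol.

And the C8-C10 distance at the transition state, does it go along with the barrier?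

In this pair the lower barrier in electronic energy above the reactant at its lowest located minimum at ωB97M-V/def2-TZVP//B3LYP-D3(BJ)/def2-SVP in the gas phase goes with the shorter C8-C10 distance at the transition state.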